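Student: In `C[C@@H:6]1[N:1]=[N:4][CH2:5][CH:3]=[C:8]1Oc1ccccc1>>C/[CH:6]=[C:8](\Oc1ccccc1)[CH:3]=[CH2:5].[N:1]#[N:4]`, which bonds have to be made and broken, and what stands on each side?

Tutor: The two bonds that break are C6-N1 and C5-N4, and the bonds to be made are extra bonds between atoms already joined: no pair of atoms that stands apart in the reactant becomes bonded. The step drawn here, read from left to right, is a retro-Diels-Alder loss of dinitrogen from a 3,6-dihydropyridazine to a diene.

The reactant is a six-membered ring with two adjacent nitrogen atoms. Inside that ring N1 and N4 share a double bond, N1 is joined to C6, and N4 is joined to C5. C3 and C8 share the carbon-carbon double bond of the ring, and C8 is also bonded to C6. C6 carries a methyl group and one hydrogen and is a stereocentre as drawn, C5 is a methylene carbon, C3 carries one hydrogen, and C8 carries a phenoxy group through its oxygen.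

The product side has two molecules. One is dinitrogen, `[N:1]#[N:4]`, made of N1 and N4, where N4-N1 is a triple bond. The other is the open-chain diene `[CH2:5]=[CH:3]/[C:8](=[CH:6]/C)Oc1ccccc1`, whose diene unit runs C5, C3, C8, C6. In it C3-C5 rises to a double bond, C6-C8 rises to a double bond, and C8-C3 drops to a single bond.

Each reaction energy is taken between the separate, relaxed molecules of the two sides; electronic energies in the gas phase are used throughout; the geometries come from B3LYP-D3(BJ)/def2-SVP and stay the same at both levels. From B3LYP/def2-SVP to B3LYP-D3(BJ)/def2-SVP this step's reaction energy goes from -37.2 kcal/mol to -33.6 kcal/mol, a shift of +3.6 kcal/mol. Within the class, over 345 counted steps, the shift has a median of +3.9 kcal/mol, eight of ten from +3.3 kcal/mol to +5.6 kcal/mol; this step is among those counted and lies inside that span. As to a further step of the class, the reaction energy at B3LYP-D3(BJ)/def2-SVP is estimated as the one at B3LYP/def2-SVP plus 3.9 kcal/mol, with a margin of 1.7 kcal/mol (how far that span reaches from its median); what the margin covers is the shift's spread among the counted steps, not the error of either level. Applied to this step, the rule turns -37.2 kcal/mol into -33.3 kcal/mol (plus 3.9 kcal/mol), against -33.6 kcal/mol at B3LYP-D3(BJ)/def2-SVP; the difference, 0.3 kcal/mol, is inside the margin.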